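The bonds to break and to make are named by the labels of the drawing: `O=[C:4]1[CH2:8]/[C:3](=C\c2ccoc2)[O:5]1>>O=[C:4]=[CH2:8].C(c1ccoc1)=[C:3]=[O:5]`. The step drawn here, read from left to right, is a [2+2] cycloreversion of a 4-alkylidene beta-lactone to two ketenes.

On the left stands one molecule, `O=[C:4]1[CH2:8]/[C:3](=C\c2ccoc2)[O:5]1`, a four-membered ring of C4, C8, C3 and O5. C4 is the carbonyl carbon of the ring, with its oxygen outside the ring, and it is joined to C8 and O5. C8 is the ring methylene, with two hydrogens, and it links C4 to C3. C3 has a double bond outside the ring to a carbon with one hydrogen; that carbon holds a furan ring, attached at a ring carbon with no bond to the furan oxygen. O5 carries no group of its own and links C3 to C4.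

C8-C3 breaks and C4-O5 breaks, and the ring comes apart into two molecules. No new bond joins atoms that were apart on the left. C8-C4 rises to a double bond, and O5-C3 rises to a double bond. On the right, `[CH2:8]=[C:4]=O` is the parent ketene, with C4 as its middle carbon and C8 as its methylene end. `[O:5]=[C:3]=Cc1ccoc1` is the other ketene, with C3 as its middle carbon, O5 as its oxygen and the furan-bearing carbon as its other end.

The energies are electronic, in the gas phase; one set of geometries, optimised at B3LYP-D3(BJ)/def2-SVP, serves both levels; reaction energies are differences between the separate, relaxed molecules of the two sides. At B3LYP-D3(BJ)/def2-SVP this step's reaction energy is 29.7 kcal/mol; at B3LYP-D3(BJ)/def2-TZVP it is 23.6 kcal/mol: the reaction energy shifts by -6.1 kcal/mol. Within the class, over 54 counted steps, the median shift is -6.3 kcal/mol and eight of ten fall between -7.4 kcal/mol and -6.0 kcal/mol; among those counted, this step lies inside that span. As to a further step of the class, the estimate of the reaction energy at B3LYP-D3(BJ)/def2-TZVP is the value at B3LYP-D3(BJ)/def2-SVP less 6.3 kcal/mol, with a margin of 1.1 kcal/mol, that span's farthest reach from its median; such a margin covers the move from one level to the other and says nothing of the error left at the second. Worked on this step, 29.7 kcal/mol less 6.3 kcal/mol makes 23.4 kcal/mol; at B3LYP-D3(BJ)/def2-TZVP the calculation gives 23.6 kcal/mol; 0.2 kcal/mol apart, inside the margin.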